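On seeing `C[CH:3]=[CH2:5].C=C(C)[CH:9](C)[CH3:2]>>C[CH2:3][CH3:5].C=C(C)[C:9](C)=[CH2:2]`, the forecaster thought that moving two hydrogens at once should cost dearly. Partner A is `C=C(C)[CH:9](C)[CH3:2]`, which bears C2, H2, H9 and C9, and partner B is `[CH2:5]=[CH:3]C`, which bears C3 and C5. In the drawing, C9-H9 and C2-H2 break while C3-H9 and C5-H2 form. C9-C2 rises to a double bond and C3-C5 drops to a single bond. The six atoms C9, H9, C3, C5, H2 and C2 make up the ring at the transition state.

The forecaster reasoned that two strong carbon-hydrogen bonds would have to be partly broken while their replacements were only partly made. It reasoned that the reward would be limited because the product would be only a conjugated diene. It concluded that both counts would push the barrier up.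

The two transfers were expected to differ. The forecaster reasoned that C9-H9 would loosen cheaply as a tertiary allylic bond, and that C2-H2 in an ordinary methyl group would resist stretching. It judged that the easier delivery of H2 to the end carbon C5 would offset this only in part. The forecaster expected C3-H9 to be the shorter and the closer to formed of the two new bonds, with both still stretched at the transition state. It reasoned that breaking and making would be about equally complete on both sides, and that the overall change in energy would be close to even or mildly downhill. The forecaster expected the transition state to sit near the middle of the path.

Now the calculation. The level is B3LYP-D3(BJ)/def2-SVP in the gas phase and the energies are given in electronic energy, unless something else is named; a barrier is counted from the complex of the two partners. Overall the step carries a reaction energy of -7.1 kcal/mol in electronic energy between the minima at the two ends of the path at B3LYP-D3(BJ)/def2-SVP in the gas phase. One check on the climb gives a 50.0 kcal/mol barrier in electronic energy above the complex of the two partners at M06-2X/def2-TZVP//B3LYP-D3(BJ)/def2-SVP in the gas phase. A second check gives a 51.5 kcal/mol barrier in electronic energy above the complex of the two partners at ωB97M-V/def2-TZVP//B3LYP-D3(BJ)/def2-SVP in the gas phase. The main figure is a 41.8 kcal/mol barrier in electronic energy above the complex of the two partners at B3LYP-D3(BJ)/def2-SVP in the gas phase. The blind forecast of 49.0 kcal/mol for the barrier in electronic energy above the complex of the two partners at B3LYP-D3(BJ)/def2-SVP in the gas phase lies 7.2 kcal/mol over the calculated value.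

Getting the molecules into shape takes 48.8 kcal/mol of electronic energy to distort partner A into its transition-state shape at B3LYP-D3(BJ)/def2-SVP in the gas phase. The other molecule needs 16.2 kcal/mol of electronic energy to distort partner B into its transition-state shape at B3LYP-D3(BJ)/def2-SVP in the gas phase. At that point the pair shows an electronic interaction energy of -26.5 kcal/mol between the two distorted partners at the transition state at B3LYP-D3(BJ)/def2-SVP in the gas phase.

Now the geometry, beginning with the new bond to C3. The optimised structure has a C3-H9 distance of 1.29 Å at the transition state, against a C3-H9 distance of 1.10 Å at the product end of the path. The blind forecast of 1.42 Å for C3-H9 at the transition state is 0.13 Å longer than the calculated value. Next comes the new bond to C5, with a C5-H2 distance of 1.52 Å, against a C5-H2 distance of 1.10 Å at the product end of the path. The blind forecast of 1.52 Å for C5-H2 at the transition state is exactly the calculated value and counts as a hit. The two bonds being broken on the other molecule stand at a C9-H9 distance of 1.47 Å and a C2-H2 distance of 1.27 Å.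

What about the bonding itself? Charges are IAO charges and bond orders are Wiberg bond orders in the IAO basis. Around H9 the saddle point has a C3-H9 bond order of 0.55 at the transition state and a C9-H9 bond order of 0.36. Around H2 it has a C5-H2 bond order of 0.35 and a C2-H2 bond order of 0.61. The carbon frameworks show a C9-C2 bond order of 1.24 and a C3-C5 bond order of 1.33. Charge moves as well: partner A has given up 0.11 e of charge at the transition state, and partner B has taken up 0.11 e of charge at the transition state.

How far has each bond come? C3-H9 has made 58% of its change in bond order at the transition state, and C9-H9 has made 61% of its change in bond order. On the H2 side, C5-H2 has made 36% of its change in bond order, and C2-H2 has made 37% of its change in bond order. Across the ring, the four forming and breaking bonds have made 48% of their change in bond order on average, with a synchronicity of 0.84 at the transition state. The path runs in one stage. The blind forecast that the transition state would be central holds: the saddle point is central.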